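`O=[C:4]([CH:2]=[N+:1]=[N-:6])[CH2:7]Cc1c(F)c(F)c(F)c(F)c1F>>[N:6]#[N:1].O=[C:4]=[CH:2][CH2:7]Cc1c(F)c(F)c(F)c(F)c1F`

`O=[C:4]([CH:2]=[N+:1]=[N-:6])[CH2:7]CC1CCC1>>[N:6]#[N:1].O=[C:4]=[CH:2][CH2:7]CC1CCC1`

One class holds both reactions shown: taken from left to right as drawn, either one is a Wolff rearrangement.

One group changes between the two structures: the pentafluorophenyl member carries a pentafluorophenyl ring where the cyclobutyl member carries a four-membered carbon ring. The left-hand side of each reaction is one molecule, a diazoketone. Its carbonyl carbon C4 is bonded to the oxygen, to the diazo carbon C2 and to the methylene carbon C7, while C2 is bonded to N1 and N1 to the terminal N6. N1 has a formal positive charge and N6 a formal negative charge. The right-hand side is two uncharged molecules: dinitrogen, made of N1 and N6, and a ketene, whose chain runs from C4 through C2 to C7.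

In both reactions, C7-C2 forms, C7-C4 breaks and C2-N1 breaks. C4-C2 rises to a double bond. N1-N6 is drawn double on the left-hand side and triple on the right-hand side.

The changed group stands on none of these atoms. It is bonded to an unlabelled methylene carbon, and that carbon is bonded to C7, so one carbon separates the group from C7 on both sides. On the left-hand side, C4 lies between C7 and C2; on the right-hand side, C2 lies between C7 and C4.

A reaction energy is, for both members, the difference between the separate, relaxed molecules of the two sides, left-hand side subtracted from right-hand side; what is compared throughout is the electronic reaction energy in the gas phase; the four numbers rest on the structures optimised at B3LYP-D3(BJ)/def2-SVP; two reaction energies within 1.0 kcal/mol of each other are too close to call; otherwise the more negative one is named as the lower.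

At B3LYP-D3(BJ)/def2-SVP the pentafluorophenyl member shows a reaction energy of -22.4 kcal/mol, the cyclobutyl member one of -21.4 kcal/mol; neither is named as the lower, since 1.0 kcal/mol is too close to call.

The pentafluorophenyl member's reaction energy at ωB97M-V/def2-TZVP amounts to -33.5 kcal/mol, the cyclobutyl member's to -32.3 kcal/mol; the pentafluorophenyl member's reaction energy is the lower of the two, by 1.2 kcal/mol.

On paper, the cyclobutyl member's reaction forwards and the pentafluorophenyl member's backwards add up to an exchange, whose energy is the cyclobutyl member's reaction energy less the pentafluorophenyl member's.

The step from B3LYP-D3(BJ)/def2-SVP to ωB97M-V/def2-TZVP changes the reaction energy of the pentafluorophenyl member by -11.1 kcal/mol and that of the cyclobutyl member by -10.9 kcal/mol; with its sign, the difference is +1.0 kcal/mol before and +1.2 kcal/mol after the change, 0.2 kcal/mol apart.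

For this class the count runs over 135 pairs, which draw on 108 reactions: this change of level shifts a reaction energy by 11.5 kcal/mol and the difference within a pair by 0.3 kcal/mol, median sizes; in eight pairs out of ten the difference changes by at most 0.9 kcal/mol; for the 63 pairs that can be ranked at B3LYP-D3(BJ)/def2-SVP, the ranking at ωB97M-V/def2-TZVP is the same in 55, reversed in none and too close to call in 8; the pairs counted for the class include this pair.

Looking ahead to the next pair of this class, no correction is applied: the difference at B3LYP-D3(BJ)/def2-SVP is taken over at ωB97M-V/def2-TZVP, and eight times out of ten that misses by 0.9 kcal/mol or less; in 55 of the 63 ranked pairs the lower member stays the same; single reaction energies are shifted at least twice as much, 11.5 kcal/mol against 0.3 kcal/mol in the median; whether either level is right in itself, these counts do not say.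

This pair's own difference changes by 0.2 kcal/mol between the two settings, within the rule's 0.9 kcal/mol; at B3LYP-D3(BJ)/def2-SVP no lower member can be named, while at ωB97M-V/def2-TZVP the pentafluorophenyl member lies lower.

How often such an estimate holds was counted on some computed cases of the class; for further cases it may hold less often.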